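`CC[C:1]#[N+:7][N-:9]C.c1coc([C:5]#[N:4])n1`

The bonds to be made are C1-N4 and N9-C5, and the reaction as drawn places them: `CC[C:1]#[N+:7][N-:9]C.c1coc([C:5]#[N:4])n1>>CC[c:1]1[n:7][n:9](C)[c:5](-c2ncco2)[n:4]1`. The step drawn here, read from left to right, is a 1,3-dipolar cycloaddition of a nitrile imine to a cyano group. No pair of atoms bonded on the left is parted on the right. Two molecules stand on the left. The nitrile imine is an open chain whose reacting ends are C1 and N9, with N7 between them. C1 bears an ethyl group and N9 a methyl group. N7 is drawn with a formal positive charge and N9 with a formal negative charge, and C1-N7 is drawn as a triple bond. The other molecule is an oxazole that bears the cyano group on the ring carbon lying between its oxygen and its nitrogen. In that cyano group C5 is the carbon, attached to the oxazole ring, and N4 is the terminal nitrogen; N4-C5 is drawn as a triple bond. One molecule stands on the right, and it is built on a five-membered ring of three nitrogen atoms and two carbon atoms, a triazole. The new bond C1-N4 joins the ethyl-bearing carbon of the nitrile imine to the cyano nitrogen. The new bond N9-C5 joins the methyl-bearing nitrogen to the cyano carbon. C1-N7 and N4-C5 are ring bonds of the product, each drawn there as a double bond in a structure with localised bonds. The product carries no formal charges. Energies, geometries and harmonic frequencies alike come from B3LYP-D3(BJ)/def2-SVP, gas phase; for both reaction energies the reactant side's energy is taken off the product side's: a difference between the separate, relaxed molecules of the two sides; in this class two molecules become one. The electronic reaction energy of this step, -92.5 kcal/mol, becomes -87.2 kcal/mol with zero-point energy: the correction amounts to +5.3 kcal/mol. The correction is a change in zero-point energy, the energy that every vibration keeps even at absolute zero: where two molecules join, part of their translation and rotation turns into new vibrations, which add to the product side's zero-point energy. Leaving the class aside and counting all 22,029 computed steps in which two molecules become one, none larger than 28 non-hydrogen atoms, the correction has a median of +4.5 kcal/mol, and four in five lie between +3.4 kcal/mol and +5.6 kcal/mol; without a class to go by, the estimate is the electronic reaction energy plus 4.5 kcal/mol, give or take 1.1 kcal/mol. That count is mostly of cycloadditions, though, and a whole class of any kind can lie outside its margin. +5.4 kcal/mol is the median correction of 63 counted steps of this one class; four in five of them lie from +5.0 kcal/mol to +6.5 kcal/mol; this step lies inside that range. For a further step of the class: add 5.4 kcal/mol to its electronic reaction energy to obtain the one with zero-point energy; margin 1.1 kcal/mol, that range's farthest reach from its median; what the margin covers is the correction's spread, not the error of a reaction energy. Here the rule by the count of molecules yields -88.0 kcal/mol and the calculation -87.2 kcal/mol: a gap of 0.8 kcal/mol, inside that rule's margin of 1.1 kcal/mol. The class's rule, worked likewise: -92.5 kcal/mol plus 5.4 kcal/mol gives -87.1 kcal/mol, 0.1 kcal/mol from the computed -87.2 kcal/mol, inside the class's margin of 1.1 kcal/mol; on this step the class's rule is the closer of the two.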